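Start from the groups at the reacting atoms in `O=[C:9]([CH:6]=[N+:8]=[N-:7])[CH2:4]Cc1ccccc1Cl>>[N:7]#[N:8].O=[C:9]=[CH:6][CH2:4]Cc1ccccc1Cl`: on the left side, C9 is a carbonyl carbon bonded to C6 and C4, and C6 carries one hydrogen and the diazo unit. The step drawn here, read from left to right, is a Wolff rearrangement.

The left side is one molecule, a diazo ketone; the right side is two. In the diazo unit, N8 is the central nitrogen, with a formal plus charge, double-bonded to C6 and to N7. N7 is the terminal nitrogen, with a formal minus charge. C4 is a methylene carbon. Next along the chain stands a second methylene, unlabelled, and that one is bonded to a benzene ring, a six-membered ring of carbons. The ring carries a chlorine on the carbon next to the one bearing the chain. C6 keeps its one hydrogen on both sides of the arrow, and C4 keeps its two.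

Two bonds break: C4-C9 and C6-N8. One bond forms: C4-C6. So the methylene carbon C4 leaves the carbonyl carbon and ends up on C6, the carbon that loses the diazo unit. C9-C6 rises to a double bond, and N8-N7 rises from the double bond drawn on the left to a triple bond. The two nitrogens leave as `N#N`, a separate molecule. The other product, `O=[C:9]=[CH:6][CH2:4]Cc1ccccc1Cl`, is a ketene: C9 now has two neighbours, the oxygen and C6, each joined by a double bond, and C6 bears C9, its hydrogen and C4. The benzene ring, its chlorine and the unlabelled methylene take part in none of these bond changes.

Electronic energies in the gas phase, barriers from the reactant at its lowest located minimum; both levels on geometries from B3LYP-D3(BJ)/def2-SVP. 45.2 kcal/mol at B3LYP-D3(BJ)/def2-SVP, 39.0 kcal/mol at B3LYP-D3(BJ)/def2-TZVP: this step's barrier moves by -6.2 kcal/mol between the two. That move has a median of -5.7 kcal/mol in its class (101 steps computed alike) and runs from -6.2 kcal/mol to -4.9 kcal/mol in eight of ten: this step lies at the lower edge of that span. In eight of ten or more of these steps the class's median, added to the barrier at B3LYP-D3(BJ)/def2-SVP, gave the barrier at B3LYP-D3(BJ)/def2-TZVP to within 0.8 kcal/mol: on a next step of the class computed alike allow for that much. On this step itself 45.2 kcal/mol with the median added gives 39.5 kcal/mol, 0.5 kcal/mol from the 39.0 kcal/mol at B3LYP-D3(BJ)/def2-TZVP: within that allowance; taken as it is, the barrier at B3LYP-D3(BJ)/def2-SVP misses that at B3LYP-D3(BJ)/def2-TZVP by 6.2 kcal/mol; this step is one of the 101 steps counted.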